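The question is how high the barrier of the step below lies, how long two of its changing bonds are at the transition state, and what kind of transition state it has.

The forecaster could see the structures, the bonds that change, the level and the medium, and it could see no number of the calculation. The step as drawn is `N#CC[CH2:2][c:6]1[n:3][o:9][c:5](=O)[o:8]1>>N#CC[CH2:2][N:3]=[C:6]=[O:8].O=[C:5]=[O:9]`. The step drawn here, read from left to right, is a loss of carbon dioxide from a dioxazolone to an isocyanate (the Lossen type). The reactant holds a five-membered ring of C6, N3, O9, C5 and O8, and C5 also carries an exocyclic oxygen through a double bond. The chain is attached to the ring through C2 on C6, and a cyano group stands at its far end. Three bonds break, namely C2-C6, N3-O9 and C5-O8, and one bond forms, namely C2-N3. C6-O8 rises to a double bond, and O9-C5 rises to a double bond. On the product side N3 is bonded to C2 and C6 in the isocyanate, and C5 leaves with O9 and the exocyclic oxygen as carbon dioxide.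

The forecaster reasoned that the weak N3-O9 bond should be the trigger. It reasoned that this stretching should leave the nitrogen electron-deficient. The forecaster pictured C2 sliding from C6 onto N3 in the same motion. The forecaster assumed that a primary alkyl chain should migrate without strong assistance. It reasoned that the cyano group should slightly weaken the chain's donation into the forming C2-N3 bond, and that no strong acceleration should be expected. The forecaster thought that the ring should need heating to release carbon dioxide, and it judged the height of the barrier from that. At the transition state the forecaster expected N3-O9 to be far advanced in breaking. It expected C5-O8 to be clearly stretched but still present. It expected C2-C6 to be only moderately elongated because the alkyl shift should lag the ring opening. The forecaster concluded that bond breaking should be under way and that the migration should be incomplete, and that the transition state should be central.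

For the energies of the calculation, barriers are counted from the reactant at its lowest located minimum; unless something else is named they are given in free energy (low modes after Grimme, 1 M), in the gas phase, at ωB97X-D/def2-SVP//B3LYP-D3(BJ)/def2-SVP. The overall step has a reaction energy of -51.4 kcal/mol in free energy (low modes after Grimme, 1 M) between the separate, relaxed molecules of the two sides at ωB97X-D/def2-SVP//B3LYP-D3(BJ)/def2-SVP in the gas phase. With the saddle point and the minima on both sides kept as optimised at B3LYP-D3(BJ)/def2-SVP, the barrier in free energy (low modes after Grimme, 1 M) above the reactant at its lowest located minimum in the gas phase comes to 34.0 kcal/mol at B3LYP-D3(BJ)/def2-SVP, 30.3 kcal/mol at B3LYP-D3(BJ)/def2-TZVP, 37.0 kcal/mol at ωB97M-V/def2-TZVP, 37.8 kcal/mol at ωB97X-D/def2-TZVP and 40.7 kcal/mol at ωB97X-D/def2-SVP. The blind forecast of 34.0 kcal/mol for the barrier in free energy (low modes after Grimme, 1 M) above the reactant at its lowest located minimum at ωB97X-D/def2-SVP//B3LYP-D3(BJ)/def2-SVP in the gas phase lies 6.7 kcal/mol under the calculated value.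

Turning to the geometry, the reactant has a C2-C6 distance of 1.48 Å at the reactant end of the path, and the optimised saddle point has a C2-C6 distance of 1.56 Å at the transition state. The forecast of 1.75 Å for C2-C6 is 0.19 Å longer than the calculated value. The ring bond to O8 comes next, with a C5-O8 distance of 1.39 Å at the reactant end of the path and then a C5-O8 distance of 2.29 Å at the transition state. The forecast of 1.65 Å for C5-O8 is 0.64 Å shorter than the calculated value. The nitrogen-oxygen link of the ring shows an N3-O9 distance of 1.41 Å at the reactant end of the path and then an N3-O9 distance of 1.91 Å at the transition state. The new bond to nitrogen appears with a C2-N3 distance of 2.21 Å and then a C2-N3 distance of 1.43 Å at the product end of the path.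

Bond orders are Wiberg bond orders in the IAO basis and charges are IAO charges, at B3LYP-D3(BJ)/def2-SVP. The last question is how far each bond has come at the saddle point. The bond order of C5-O8 at the transition state, 0.13, is smaller than that of N3-O9, 0.36, and the bond order of C2-C6 at the transition state, 0.82, is larger than that of N3-O9, 0.36. The new bond to nitrogen carries a bond order of 0.14 for C2-N3 at the transition state. The two bonds on their way to double bonds carry a bond order of 1.55 for C6-O8 and a bond order of 1.70 for O9-C5. The ring oxygen O8 has -0.30 e on O8 at the reactant end of the path and then -0.49 e on O8 at the transition state. C5-O8 stands at 87% of its change in bond order, and N3-O9 stands at 64% of its change in bond order. C2-C6 stands at 19% of its change in bond order, and C2-N3 stands at 13% of its change in bond order. On average the four forming and breaking bonds stand at 46% of their change in bond order. Along the path N3-O9 lags behind C5-O8, and along the path N3-O9 changes before C2-C6. The forecaster's guess that N3-O9 would be the trigger, breaking ahead of C5-O8, does not hold. Along the path the bonds change in one stage. The blind forecast that the transition state would be central holds: the transition state is central.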